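Question: in `CC[CH:7]=[O+:4][BH-:3](C)C>>CC[CH2:7][O:4][B:3](C)C`, which bonds must be made and broken, and what does each reacting atom bear on either side of the arrow?

As drawn, from left to right, this step is a hydride shift from boron to carbon in the Lewis adduct of a borane and a carbonyl compound.

Answer: H3-C7 has to form and B3-H3 has to break, so one bond forms and one breaks. C7-O4 drops to a single bond. B3-O4 is drawn as a single bond on both sides of the arrow.

The reactant is a single neutral molecule, the adduct of propanal and dimethylborane, and B3-O4 is the link between these two partners. O4 carries a formal positive charge and B3 a formal negative charge, so the molecule as a whole has no net charge. B3 has four neighbours: O4, two methyl groups and H3. C7 has three: O4 through the double bond, an ethyl group, and one hydrogen of its own that carries no label. O4 has two neighbours, C7 and B3.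

C7 and B3 are not bonded to each other as drawn. They stand at the two ends of a chain of three atoms with O4 in the middle, so H3 passes from the boron end of that chain to the carbon end. No bond within the ethyl group or the two methyl groups changes.

The product is dimethyl(propoxy)borane, and its new bond is H3-C7. C7 now bears two hydrogens, the ethyl group and O4. O4 and B3 have lost their formal charges, and B3 bears three groups: O4 and the two methyl groups.

Both barriers count from the reactant at its lowest located minimum, at B3LYP-D3(BJ)/def2-SVP in the gas phase, with geometries and harmonic frequencies of that level; in this class one molecule passes through the saddle point.

Added here is the change in zero-point energy, the energy that a molecule's vibrations keep even at absolute zero.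

A correction of -0.9 kcal/mol leads from 12.8 kcal/mol in electronic energy to 11.9 kcal/mol with zero-point energy.

177 reactions of the class are counted: their median correction is -0.9 kcal/mol, and four of five run from -1.2 kcal/mol to -0.7 kcal/mol.

For a further reaction of the class: its electronic barrier less 0.9 kcal/mol, margin 0.3 kcal/mol: enough in at least four of five counted reactions.

Here: 12.8 kcal/mol less 0.9 kcal/mol leaves 11.9 kcal/mol, against 11.9 kcal/mol computed: 0.0 kcal/mol apart, inside the margin.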